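`C=[C:9](C=O)[N+:6]#[C-:8]`

On the reacting carbon C9 of `C=[C:9](C=O)[N+:6]#[C-:8]>>C=[C:9](C=O)[C:8]#[N:6]` sit two groups, a methylene end held by a double bond and a formyl group held by a single bond. The class of this step gathers steps that start from one molecule, drawn from a public data set and recomputed at one level, in each of which, as here, a carbon-carbon bond forms and a carbon-nitrogen bond breaks. For the class it counts which bonds change and which of them share an atom, nothing else in the molecule; no member has more than 10 non-hydrogen atoms. C9 bears no hydrogen. Its third substituent is an isocyano group, attached through N6. The reactant is an open-chain unsaturated aldehyde of six non-hydrogen atoms, with no ring anywhere in it. N6 is bonded to C9 by a single bond and to C8 by a triple bond, and it carries a formal positive charge. C8 is the terminal atom of that group: N6 is its sole neighbour, it bears no hydrogen, and its formal charge is negative. Two bonds change, and C9 is the atom common to both: C9-C8 forms and C9-N6 breaks. Reactant and product are isomers, with the same atoms in a different connection. What is new in the product is the C9-C8 bond: C9 now bears a cyano group through C8, N6 is the terminal atom with C8 as its sole neighbour, and neither atom carries a formal charge. The two structures give the end points alone; how the two changes are timed along the path is not something they show. One level throughout, B3LYP-D3(BJ)/def2-SVP, geometries and harmonic frequencies included; 298.15 K, an ideal gas at 1 atm; in this class one molecule passes through the saddle point; each barrier is taken from the minimum at the reactant end of the path. The Gibbs free energy of activation is the electronic barrier plus the changes in zero-point energy and thermal enthalpy, plus the entropy term, which is minus the temperature times the change in entropy. This step's barrier is 42.0 kcal/mol in electronic energy and 40.4 kcal/mol in free energy: a correction of -1.6 kcal/mol. The class is counted over 135 steps: their median correction is -1.6 kcal/mol, and four in five of them fall between -3.1 kcal/mol and -0.2 kcal/mol; the step told here lies inside that range. Taking 1.6 kcal/mol off the electronic barrier of each of these steps gave the one in free energy to within 1.5 kcal/mol in at least four cases in five: the margin to keep. For this step the median correction gives 40.4 kcal/mol, the computed barrier 40.4 kcal/mol: a gap of 0.0 kcal/mol, inside the margin.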